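A: The forecaster could see the structures and which bonds change; it could see none of the computed numbers. The step as drawn: `c1(-c2nc(CC(C)C)c([C@:1]([NH2+:11]CCC)(OCC(F)(F)F)[O-:5])cn2)cc(F)ccc1.c1cc[nH:4][c:9](=[O:6])c1>>n1c(c(cnc1-c1cc(ccc1)F)[C@@:1]([NH:11]CCC)([OH:5])OCC(F)(F)F)CC(C)C.[c:9]1([OH:6])cccc[n:4]1`. As drawn, the step is a proton relay by way of 2-pyridone that turns a zwitterionic tetrahedral adduct into the neutral form.

B: What can be read off the drawing alone?

A: In the substrate, C1 carries O5 with a formal negative charge and N11 with a formal positive charge, along with the trifluoroethoxy oxygen and the pyrimidine ring. In the pyridone, H4 is bonded to N4, and O6 is the carbonyl oxygen on C9. O5-H4 and H11-O6 form; N11-H11 and N4-H4 break. H11 moves from N11 to O6, and H4 moves from N4 to O5. In the products, O5 carries the former H4, N11 is neutral, and the former H11 sits on O6 of the hydroxypyridine.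

B: What did the forecaster make of those charges?

A: The forecaster reasoned that separated charges would be very costly in the gas phase. It judged O5 a much stronger base than the deprotonated pyridone nitrogen. The trifluoroethoxy group and the pyrimidine ring should temper the alkoxide somewhat. It thought N11 a strongly acidic ammonium. Neutralising both charges should be strongly downhill, even after the small cost of forming the hydroxypyridine tautomer.

B: And the barrier?

A: The forecaster reasoned that a step so exothermic should have a small barrier and an early transition state. The remaining motion would be little more than protons sliding between neighbouring atoms.

B: What about H4 in the transition structure?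

A: The forecaster pictured H4 shared between N4 and O5. Because the step would be early, it expected H4 to remain somewhat closer to N4. O5-H4 should then be the longer of the two.

B: Now the calculation. How large is the barrier?

A: Gas-phase electronic energy is meant, counted from the minimum at the start of the path; in that minimum the molecules lie together as a single complex. A neural network potential named OrbMol v2 yielded both geometries and energies. The computation shows a -4.3 kcal/mol reaction energy, between the minima at either end, with the products together as one complex. For the saddle point it finds a 4.4 kcal/mol barrier. The blind forecast of 3.0 kcal/mol for the barrier proved 1.4 kcal/mol too low. The barrier is counted from a single arrangement and conformer of the partners, and a lower one is not ruled out.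

B: Begin the geometry with the other proton, H11.

A: On the nitrogen side, the optimised structures show an N11-H11 length of 1.04 Å at the start of the path and N11-H11 measuring 1.12 Å in the transition state. On the oxygen side, they have H11-O6 of length 1.00 Å in the path's last minimum and H11-O6 measuring 1.43 Å in the transition structure.

B: How far have the bonds changed at the transition state?

A: The Wiberg bond orders were taken from GFN2-xTB. For H11, the computed values are an N11-H11 bond order of 0.65 in the transition state and an H11-O6 bond order of 0.23. Around C1 and in the pyridone, the same structure has a C1-O5 bond order of 1.13, a C1-N11 bond order of 0.81 and an O6-C9 bond order of 1.35. For H4, it has an O5-H4 bond order of 0.49 and an N4-H4 bond order of 0.38.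

B: And the lengths around H4, taking oxygen to begin with?

A: The optimised structures have O5-H4 measuring 0.99 Å at the path's product end and O5-H4 measuring 1.16 Å in the transition structure. The guess of 1.33 Å for O5-H4 proved 0.17 Å too long.

B: Then the nitrogen.

A: Here the geometries show N4-H4 at 1.05 Å in the path's first minimum and N4-H4 measuring 1.33 Å at the saddle point. The forecast of 1.18 Å for N4-H4 lay 0.15 Å too short. The potential imitates ωB97M-V/def2-TZVPD. A shift fitted to DFT on like steps lowered the energy of the saddle point by three tenths of a kcal/mol. Zero-point energy is left out of the electronic energies, while a hydrogen moves in this step.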